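`C[CH2:5][OH:1].FC(F)[C:8](c1cccc(Cl)c1)=[O:6]`

What does exchanging a 3-chlorophenyl group for a 2-chlorophenyl group on C8 do to the barrier of the reaction `C[CH2:5][OH:1].FC(F)[C:8](c1cccc(Cl)c1)=[O:6]>>C[CH:5]=[O:1].FC(F)[C@@H:8](c1cccc(Cl)c1)[OH:6]`?

The ketone `FC(F)[C:8](c1cccc(Cl)c1)=[O:6]` carries a difluoromethyl group and the aryl ring on its carbonyl carbon C8, and the ketone `FC(F)[C:8](c1ccccc1Cl)=[O:6]` carries the same two groups there. Ethanol, `C[CH2:5][OH:1]`, carries H1 on O1 and H5 on C5. As drawn, H5-C5 and O1-H1 break while H5-C8 and H1-O6 form; C5-O1 rises to a double bond and C8-O6 drops to a single bond. The chlorine stands on no reacting atom. In the 2-chlorophenyl member its ring carbon is directly bonded to the ring carbon on C8; in the 3-chlorophenyl member one ring carbon stands between those two.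

From the structures, the barrier should depend mainly on how electrophilic C8 is and on what the ketone gives up on leaving its planar conjugated carbonyl. The forecaster reasoned that chlorine would pull on C8 in both members and that the pull would be stronger from the adjacent ring position. It expected that chlorine to twist the ring out of the carbonyl plane in the ketone. That twist should cost the reactant some conjugation and should matter little at the transition state, with C8 already turning tetrahedral. The forecaster concluded that the 2-chlorophenyl member would have the lower barrier, and it judged how wide the gap would be.

Unless the sentence names something else, read every energy as electronic energy at ωB97M-V/def2-TZVP on geometries from B3LYP-D3(BJ)/def2-SVP in the gas phase and every barrier as measured from the separated molecules. On the direction of the effect, the blind forecast that the 2-chlorophenyl member would have the lower barrier holds: the barrier in electronic energy above the separated molecules at ωB97M-V/def2-TZVP//B3LYP-D3(BJ)/def2-SVP in the gas phase for the 2-chlorophenyl member, 23.5 kcal/mol, is lower than that for the 3-chlorophenyl member, 26.6 kcal/mol. The blind forecast of 1.5 kcal/mol for the gap by which the 2-chlorophenyl member would lie below the other, both barriers taken in electronic energy above the separated molecules at ωB97M-V/def2-TZVP//B3LYP-D3(BJ)/def2-SVP in the gas phase, came out 1.6 kcal/mol too small, which counts as a hit. The calculation finds that the barrier in electronic energy above the separated molecules at ωB97M-V/def2-TZVP//B3LYP-D3(BJ)/def2-SVP in the gas phase of the 3-chlorophenyl member lies 3.1 kcal/mol above that of the 2-chlorophenyl member.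

Now for the two transition states, where by bond order is meant the Wiberg bond order in the IAO basis, at B3LYP-D3(BJ)/def2-SVP. The ring stands on C8. The next bonds to ask about are H5-C8 and H5-C5, and the optimised structures have lengths of 1.33 Å for H5-C8 and 1.22 Å for H1-O6 and 1.35 Å for H5-C5 and 1.17 Å for O1-H1 at the transition state of the 3-chlorophenyl member, beside lengths of 1.33 Å for H5-C8 and 1.26 Å for H1-O6 and 1.36 Å for H5-C5 and 1.13 Å for O1-H1 at the transition state of the 2-chlorophenyl member. The two members are about the same in the H5-C8 distance, the H5-C5 distance, the share of its change in bond order that H5-C8 has made, the share of its change in bond order that H1-O6 has made, the share of its change in bond order that H5-C5 has made and the share of its change in bond order that O1-H1 has made, all at the transition state.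

The remaining pair is the two bonds to H1. Here H1-O6 at the transition state of the 3-chlorophenyl member, 1.22 Å, is shorter than that bond at the transition state of the 2-chlorophenyl member, 1.26 Å, and O1-H1 at the transition state of the 2-chlorophenyl member, 1.13 Å, is shorter than that bond at the transition state of the 3-chlorophenyl member, 1.17 Å.

How evenly do the bonds change? In the one ketone, at the transition state of the 3-chlorophenyl member, H5-C8, H1-O6, H5-C5 and O1-H1 are about equally far along. In the other, H1-O6 and O1-H1 are about equally far along at the transition state of the 2-chlorophenyl member, and H5-C5 and H5-C8 are about equally far along at the transition state of the 2-chlorophenyl member. Along the path, the transition state is central in both members.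

At the end of the step, with `CC=O` and the alcohols `O[C@H](c1cccc(Cl)c1)C(F)F` and `O[C@@H](c1ccccc1Cl)C(F)F` formed, the reaction energy in electronic energy between the separate, relaxed molecules of the two sides at ωB97M-V/def2-TZVP//B3LYP-D3(BJ)/def2-SVP in the gas phase for the 2-chlorophenyl member, -7.3 kcal/mol, is lower than that for the 3-chlorophenyl member, -3.3 kcal/mol.

How far does the effect hang on the level of theory? The barrier in electronic energy above the separated molecules at B3LYP-D3(BJ)/def2-SVP in the gas phase for the 2-chlorophenyl member, 14.0 kcal/mol, is lower than that for the 3-chlorophenyl member, 17.7 kcal/mol.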